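Which bonds have to be made and broken in `FC(F)(F)[C:7]1=[C:8](C(F)(F)F)[C@@:1]2(c3cccc(Cl)c3)O[C@@H:6]1[CH:2]=[CH:3]2>>FC(F)(F)[c:7]1[c:8](C(F)(F)F)[c:1](-c2cccc(Cl)c2)o[cH:6]1.[CH:3]#[CH:2]`, and what stands at the reacting atoms?

The bonds C1-C3 and C6-C2 have to break; C1-C8 and C7-C6 each rise to a double bond, C8-C7 drops to a single bond, and C2-C3 rises to a triple bond. The step drawn here, read from left to right, is a retro-Diels-Alder loss of an alkyne from a 7-oxanorbornadiene to a furan.

The reactant `FC(F)(F)[C:7]1=[C:8](C(F)(F)F)[C@:1]2(c3cccc(Cl)c3)[CH:3]=[CH:2][C@H:6]1O2` is a bicycle whose bridgeheads are C1 and C6. Three bridges join them: the oxygen atom alone, the pair C8 and C7, and the pair C3 and C2. A double bond links the atoms of each carbon pair. The oxygen bridge closes a five-membered ring with each carbon pair, and the two carbon pairs share a six-membered ring. C7 and C8 each carry a trifluoromethyl group, while C2 and C3 each carry a hydrogen atom. The bridgeheads differ: C1 carries a meta-chlorophenyl group and C6 a hydrogen atom. C1-C3 therefore ends at the aryl-bearing carbon, and C6-C2 at the carbon with hydrogen. These two bridgeheads are the stereocentres of the reactant.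

The product side holds two separate molecules. The furan `FC(F)(F)[c:7]1[cH:6]o[c:1](-c2cccc(Cl)c2)[c:8]1C(F)(F)F` has a five-membered ring made of the oxygen atom, C1, C8, C7 and C6, and it has no stereocentre. The alkyne `[CH:3]#[CH:2]` is ethyne, made of C3 and C2 with their hydrogen atoms.

The geometries come from B3LYP-D3(BJ)/def2-SVP and stay the same at both levels; a reaction energy is the difference between the separate, relaxed molecules of the two sides; electronic energies in the gas phase are used throughout. At M06-2X/def2-TZVP this step's reaction energy is 8.9 kcal/mol; at ωB97M-V/def2-TZVP it is 14.5 kcal/mol: a shift of +5.6 kcal/mol. In this class, with 242 steps counted, the shift has its median at +4.5 kcal/mol; +3.7 kcal/mol to +5.5 kcal/mol holds eight of ten; this step, one of those counted, lies over that span. With a further step of this class in hand, add 4.5 kcal/mol to its reaction energy at M06-2X/def2-TZVP to estimate the one at ωB97M-V/def2-TZVP, allowing 1.0 kcal/mol, as far as that span reaches from the median; it is the shift's spread that the margin measures: how near either level comes to the true value is another matter. Applied to this step, the rule turns 8.9 kcal/mol into 13.4 kcal/mol (plus 4.5 kcal/mol); the value computed at ωB97M-V/def2-TZVP is 14.5 kcal/mol; the two values lie 1.1 kcal/mol apart, outside the margin.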